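`Fc1c(F)c(F)c([N:4]=[N+:2]=[N-:9])c(F)c1F.N#C[C:8]#[C:6]C#N`

On the azide, N4 carries a benzene ring with five fluorine atoms, N2 stands in the middle of the chain with a formal positive charge, and N9 is the bare terminal atom with a formal negative charge. On the alkyne, C8 and C6 are the two triply bonded carbons, and each of them bears one cyano group. The two ends of the azide differ as drawn, whereas the two ends of the alkyne are alike. The step is drawn as `Fc1c(F)c(F)c([N:4]=[N+:2]=[N-:9])c(F)c1F.N#C[C:8]#[C:6]C#N>>N#C[c:8]1[n:4](-c2c(F)c(F)c(F)c(F)c2F)[n:2][n:9][c:6]1C#N`. The step drawn here, read from left to right, is a 1,3-dipolar cycloaddition of an azide to an alkyne.

Two bonds form: N4-C8 forms at the ring-bearing end of the azide, and N9-C6 forms at its bare end. The fluorinated ring stays on N4, and the cyano groups stay on C8 and C6. The product has a ring of five atoms, three of them nitrogen and two of them carbon, and it carries no formal charges. The drawing leaves three things open: where the transition state lies on the path, how high it stands, and how the two new bonds keep pace with each other. Following them along the path takes two conventions. Bond orders are Wiberg bond orders in the IAO basis and charges are IAO charges. Unless something else is named, an energy here is an electronic energy at B3LYP-D3(BJ)/def2-SVP in the gas phase and a barrier is counted from the complex of the two partners.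

The atoms to watch on the way up are N4 and C8 on one side, N9 and C6 on the other. 25% into the stretch of the path in which the bonds change, the electronic energy at B3LYP-D3(BJ)/def2-SVP in the gas phase stands at 17.4 kcal/mol above the complex of the two partners; N4-C8 is 2.20 Å long (bond order 0.20), N9-C6 is 2.29 Å long (0.19).

Where does the transition state lie? The transition state lies at 34% of the stretch of the path in which the bonds change.

How high does it stand? The calculation gives an 18.3 kcal/mol barrier at B3LYP-D3(BJ)/def2-SVP in the gas phase, in electronic energy, above the complex of the two partners. Beside it stands a 20.1 kcal/mol barrier at ωB97M-V/def2-TZVP//B3LYP-D3(BJ)/def2-SVP in the gas phase, in electronic energy, above the complex of the two partners.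

Has one of the two forming bonds got ahead of the other at that saddle point? N4-C8 and N9-C6 are about equally far along at the transition state.

How far have they come on their way there? Early or late is judged here by the bond orders: on average the two forming bonds have come 23% of their way at the transition state (early under 40%, late over 60%), which makes it early; the place on the way, in per cent of the stretch, is a second measure.

And over the whole stretch, do N4-C8 and N9-C6 change together or one after the other? Along the path N4-C8 and N9-C6 change together. N4-C8 reaches half of its change at 58% of the stretch of the path in which the bonds change, and N9-C6 reaches half of its change at 59% of that stretch.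

Then N4-C8 and N9-C6 once more, on the other side of the transition state. 96% into the stretch of the path in which the bonds change, the electronic energy at B3LYP-D3(BJ)/def2-SVP in the gas phase stands at 37.7 kcal/mol below the complex of the two partners; N4-C8 is 1.47 Å long (bond order 1.10), N9-C6 is 1.45 Å long (1.19).

The point at 96% of that stretch is not the path's end: its energy stands 19.1 kcal/mol above the minimum at the product end of the path. The step has a reaction energy of -56.8 kcal/mol at B3LYP-D3(BJ)/def2-SVP in the gas phase, in electronic energy, between the minima at the two ends of the path.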